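How high is the barrier of this step, and how far does that number differ from one level of theory to another?

Begin with the ring of atoms in which the bonds change, in the step `C=C[C:1]#[N+:2][O-:3].C[C:5](C(F)(F)F)=[O:9]>>C=C[C:1]1=[N:2][O:3][C@:5](C)(C(F)(F)F)[O:9]1`. At the saddle point the reacting atoms form a ring of five atoms: C1, N2 and O3 from `C=C[C:1]#[N+:2][O-:3]`, C5 and O9 from `C[C:5](=[O:9])C(F)(F)F`. Now read the drawing. C1 carries the vinyl group and is joined to N2 by a triple bond; N2 bears the positive charge and O3 the negative one. C5 carries a methyl group and a trifluoromethyl group and is joined to O9 by a double bond. Two bonds form, C1-O9 and O3-C5. O9-C5 drops to a single bond. C1-N2 is drawn as a triple bond in the reactant and as a double bond in the product.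

The step drawn here, read from left to right, is a 1,3-dipolar cycloaddition of a nitrile oxide to a carbonyl group.

The saddle point and the minima on both sides were optimised at B3LYP-D3(BJ)/def2-SVP, and every other level below is a single point on those structures. How high does the saddle point stand, what does the whole step release, and what does each other level give for those same structures?

Energies are given in electronic energy at B3LYP-D3(BJ)/def2-SVP in the gas phase, unless something else is named, and a barrier is counted from the separated molecules.

For the saddle point the calculation gives a 5.2 kcal/mol barrier in electronic energy above the separated molecules at B3LYP-D3(BJ)/def2-SVP in the gas phase. The whole step comes out with a -37.0 kcal/mol reaction energy in electronic energy between the separate, relaxed molecules of the two sides at B3LYP-D3(BJ)/def2-SVP in the gas phase.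

The next level keeps the name of the functional and changes the basis set. The saddle point now comes out with a 3.8 kcal/mol barrier in electronic energy above the separated molecules at B3LYP-D3(BJ)/6-31G(d)//B3LYP-D3(BJ)/def2-SVP in the gas phase. The whole step carries a -40.4 kcal/mol reaction energy in electronic energy between the separate, relaxed molecules of the two sides at B3LYP-D3(BJ)/6-31G(d)//B3LYP-D3(BJ)/def2-SVP in the gas phase. Set against B3LYP-D3(BJ)/def2-SVP, B3LYP-D3(BJ)/6-31G(d)//B3LYP-D3(BJ)/def2-SVP lowers the barrier, counted from the separated molecules, by 1.4 kcal/mol, both in electronic energy in the gas phase.

Now a second functional enters, to begin with on the basis set of the optimisation. Here the saddle point has an 8.5 kcal/mol barrier in electronic energy above the separated molecules at ωB97X-D/def2-SVP//B3LYP-D3(BJ)/def2-SVP in the gas phase. For the whole step there is a -42.0 kcal/mol reaction energy in electronic energy between the separate, relaxed molecules of the two sides at ωB97X-D/def2-SVP//B3LYP-D3(BJ)/def2-SVP in the gas phase. Set against B3LYP-D3(BJ)/def2-SVP, ωB97X-D/def2-SVP//B3LYP-D3(BJ)/def2-SVP raises the barrier, counted from the separated molecules, by 3.3 kcal/mol, both in electronic energy in the gas phase.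

That second functional then meets a new basis set from the same family. The saddle point is assigned a 12.3 kcal/mol barrier in electronic energy above the separated molecules at ωB97X-D/def2-TZVP//B3LYP-D3(BJ)/def2-SVP in the gas phase. The step as a whole has a -37.4 kcal/mol reaction energy in electronic energy between the separate, relaxed molecules of the two sides at ωB97X-D/def2-TZVP//B3LYP-D3(BJ)/def2-SVP in the gas phase. Set against B3LYP-D3(BJ)/def2-SVP, ωB97X-D/def2-TZVP//B3LYP-D3(BJ)/def2-SVP raises the barrier, counted from the separated molecules, by 7.1 kcal/mol, both in electronic energy in the gas phase.

One basis set of another family remains. With it the saddle point shows a 10.7 kcal/mol barrier in electronic energy above the separated molecules at ωB97X-D/6-311+G(d,p)//B3LYP-D3(BJ)/def2-SVP in the gas phase. The whole step shows a -37.6 kcal/mol reaction energy in electronic energy between the separate, relaxed molecules of the two sides at ωB97X-D/6-311+G(d,p)//B3LYP-D3(BJ)/def2-SVP in the gas phase. Set against B3LYP-D3(BJ)/def2-SVP, ωB97X-D/6-311+G(d,p)//B3LYP-D3(BJ)/def2-SVP raises the barrier, counted from the separated molecules, by 5.5 kcal/mol, both in electronic energy in the gas phase.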